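`Cc1cc(O)c(C(=O)CCC[CH2:1][C:5]([NH:4][c:3]2c(=O)[nH]c3css[c:8]2-3)=[O:7])c(=[O:2])o1`

What stays the same on both sides of this step is the whole framework: a pyrone ring bearing a methyl group, a hydroxyl group and a ketone, a methylene chain running from that ketone through C1 to the amide carbon C5, and a lactam ring, carrying C3, fused to a ring that holds both sulfur atoms. The molecule, drawn alike at both ends, is `Cc1cc(O)c(C(=O)CCC[CH2:1][C:5]([NH:4][c:3]2c(=O)[nH]c3css[c:8]2-3)=[O:7])c(=[O:2])o1`

A sound answer begins by locating the moving part, the link C5-N4, with O7 and C1 on C5, and H4 and C3 on N4. No bond forms or breaks: this is a rotation around the carbon-nitrogen bond of an N-aryl amide. The labels then settle the direction of the turn. H4 and C3 trade places: H4 is on the side of O7 in the form it leaves, C3 in the form it reaches. The neural network potential OrbMol v2 provided energies and coordinates.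

The forecaster, shown the drawing and the motion alone, read the start as the less favoured cis-type amide, with the fused ring crowding the alkyl chain, and took the motion to run downhill. It saw a further gain at the end, where O7 could approach the sulfur next to C8 and H4 could lean weakly toward the lactam carbonyl. Against this, it allowed that the flexible chain could fold in the start and bring H4 to O2 of the pyrone carbonyl, and it settled on a moderate drop. For the barrier, it looked to the lost overlap between the nitrogen lone pair and the carbonyl. That nitrogen also shares its lone pair with an electron-poor, push-pull ring, so the forecaster placed the cost below that of an ordinary secondary amide. At the saddle, it pictured C5-N4 losing its partial double-bond character and stretching as the nitrogen went pyramidal.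

The calculation supplies the energies next. Energies are gas-phase electronic energy, counted from the starting form. The forward step carries a barrier of 13.8 kcal/mol. The barrier belongs to one initial conformer. On the barrier the forecaster named 14.5 kcal/mol, which is 0.7 kcal/mol too high. Counted from the start, the final form is 9.8 kcal/mol lower. The guess for the end minus the start, -3.5 kcal/mol, came out 6.3 kcal/mol too high. The same profile also holds a barrier of 23.6 kcal/mol for the way back. The potential approximates ωB97M-V/def2-TZVPD.

The answer then turns to the geometry, beginning with the moving link. C5-N4 goes from 1.37 Å in the form it leaves to 1.46 Å in the transition state and to 1.36 Å in the form it reaches. The guess for the axis at the transition state, 1.44 Å, lay 0.02 Å too short. C5-C1 is 1.51 Å in the form it leaves, 1.50 Å at the saddle and 1.51 Å in the form it reaches, and C5-O7 is 1.22 Å in the form it leaves, 1.20 Å in the transition state and 1.22 Å in the form it reaches. The sum of the three bond angles at N4 moves from 359° through about 335° at the saddle point to 359°. Two torsion angles follow the turn itself. At the saddle point the torsion angle O7-C5-N4-H4 comes to 48°; it is about 10° in the form it leaves and about 175° in the form it reaches. At the saddle point the torsion angle O7-C5-N4-C3 comes to -79°; it is about 175° in the form it leaves and about 5° in the form it reaches. At the saddle point H4 and C3 straddle the carbonyl plane and lean toward O7. The group joined through N4-C3 turns as well. In the form it leaves the tilt about N4-C3, counted from flat, is about 60°, at the saddle point about 35°, in the form it reaches about 10°. O2 sits on the pyrone ring at the far end of the chain. The contact H4···O2 reads 2.1 Å in the transition structure, against 2.6 Å in the form it leaves and 3.7 Å in the form it reaches. Just one of the two ways over the top was followed.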